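`CC(=O)O[C:5]1=[C:6](C)[CH2:1][O:8][C:9](=O)[CH2:4]1>>CC(=O)O[C:5]([C:6](C)=[CH2:1])=[CH2:4].O=[C:9]=[O:8]`

`COc1cccc([C:5]2=[C:6](C)[CH2:1][O:8][C:9](=O)[CH2:4]2)c1>>COc1cccc([C:5]([C:6](C)=[CH2:1])=[CH2:4])c1.O=[C:9]=[O:8]`

One class holds both reactions shown: taken from left to right as drawn, either one is a retro-hetero-Diels-Alder loss of carbon dioxide from a 3,6-dihydro-2-pyranone to a diene.

Same in the acetoxy member and the 3-methoxyphenyl member: one molecule on the left-hand side, two on the right-hand side. Each left-hand molecule holds a six-membered ring with one carbon-carbon double bond in it. The ring atoms are C5, C6, C1, O8, C9 and C4, with the double bond between C5 and C6, O8 as the ring oxygen and C9 as the carbonyl carbon. On the right-hand side stand an open-chain diene, which holds the chain C4, C5, C6, C1, and carbon dioxide, which holds C9 and O8.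

Two bonds break: C4-C9 and C1-O8. The right-hand side has no bond between atoms that are unbonded on the left-hand side. C4-C5 rises to a double bond, C6-C1 rises to a double bond, and O8-C9 rises to a double bond. C5-C6 drops to a single bond.

The one group that is changed is the group on C5. In the acetoxy member it is an acetoxy group, bonded to C5 through its ester oxygen. In the 3-methoxyphenyl member it is a 3-methoxyphenyl group, bonded to C5 through a carbon of the benzene ring, with the methoxy group further off, meta to that carbon. C5 is an end of both C4-C5 and C5-C6, which places the group on an atom whose bonds change, on the left-hand side and on the right-hand side alike.

For both members the reaction energy is taken between the separate, relaxed molecules of the two sides, right-hand side less left-hand side; two reaction energies within 1.0 kcal/mol of each other are too close to call; otherwise the more negative one is named as the lower; only the medium changes; the reaction energies stay electronic and at B3LYP-D3(BJ)/def2-SVP; reactants and products keep their gas-phase structures, and the solvent model is applied to these in a single-point calculation.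

In the gas phase, 4.3 kcal/mol is computed as the reaction energy of the acetoxy member, 4.6 kcal/mol as that of the 3-methoxyphenyl member; with a difference of 0.3 kcal/mol no lower member is named.

Taken in a conductor-like polarizable continuum model of acetonitrile, the reaction energy is 6.7 kcal/mol in the acetoxy member's case and 8.7 kcal/mol in the 3-methoxyphenyl member's; the acetoxy member's reaction energy is the lower of the two, by 2.0 kcal/mol.

The 3-methoxyphenyl member's reaction energy less the acetoxy member's equals the energy of an exchange on paper, in which the 3-methoxyphenyl member's reaction runs forwards and the acetoxy member's backwards.

The step from the gas phase to the conductor-like model of acetonitrile changes the reaction energy of the acetoxy member by +2.4 kcal/mol and that of the 3-methoxyphenyl member by +4.1 kcal/mol; the difference reads +0.3 kcal/mol in the gas phase and +2.0 kcal/mol in the conductor-like model of acetonitrile and so changes by 1.7 kcal/mol.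

Within the class (300 counted pairs from 247 reactions), a pair's difference changes by a median of 0.5 kcal/mol, against 3.2 kcal/mol for a reaction energy alone, both as sizes; in eight pairs out of ten the change is 1.0 kcal/mol or less; ranking is possible in the gas phase for 215 pairs: in the conductor-like model of acetonitrile the ranking comes out the same in 198, opposite in 1, too close to call in 16; the pairs counted for the class include this pair.

Looking ahead to the next pair of this class, the difference in the conductor-like model of acetonitrile can be put equal to the one in the gas phase, a rule that is off by 1.0 kcal/mol or less eight times out of ten; in 198 of the 215 ranked pairs the lower member stays the same; for a single reaction energy the median shift is 3.2 kcal/mol: at least twice a difference's 0.5 kcal/mol; whether the continuum model is right in itself, these counts do not say.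

This pair: a change of 1.7 kcal/mol in the difference, outside the 1.0 kcal/mol that covers eight pairs in ten; the call is too close in the gas phase; in the conductor-like model of acetonitrile the lower reaction energy belongs to the acetoxy member.

How often such an estimate holds was counted on some computed cases of the class; for further cases it may hold less often.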